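`FC(F)(F)[C:7]#[N+:8][S-:1].C1C[C:5](=[O:2])CCO1`

The bonds to make are C7-O2 and S1-C5, and both form in `FC(F)(F)[C:7]#[N+:8][S-:1].C1C[C:5](=[O:2])CCO1>>FC(F)(F)[C:7]1=[N:8][S:1][C:5]2(CCOCC2)[O:2]1`. No bond is lost outright: O2-C5 drops to a single bond, and C7-N8 drops to a double bond. The atoms C7, N8, S1, C5 and O2 end up in one new ring, and C5 is shared with the ring of the ketone.

The ketone `O=C1CCOCC1` is a six-membered ring holding a second oxygen, and it is the same in both reactions. The other partner has the reacting chain C7, N8, S1, with the positive formal charge on N8 and the negative one on S1.

One thing differs between the two reactions. In `FC(F)(F)[C:7]#[N+:8][S-:1]` a trifluoromethyl group sits on C7; in `[CH:7]#[N+:8][S-:1]` a hydrogen sits there. The change stands directly on C7, an atom that gains a bond, while S1 lies two bonds away along the chain.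

What does that swap do to the barrier? Which new bond responds, the one on C7 or S1-C5 at the sulfur end? And does the step end at a different place?

Here the level is ωB97M-V/def2-TZVP//B3LYP-D3(BJ)/def2-SVP in the gas phase, energies are told in electronic energy and a barrier is measured from the separated molecules, save where something else is named. In the calculation, going from the hydrogen member to the trifluoromethyl member lowers the barrier in electronic energy above the separated molecules at ωB97M-V/def2-TZVP//B3LYP-D3(BJ)/def2-SVP in the gas phase by 2.3 kcal/mol, from 8.6 kcal/mol to 6.3 kcal/mol.

Now the two transition states, side by side. The group stands on C7. The bond to ask about next is C7-O2, the new link from that carbon to the ketone oxygen. How long is it at each saddle point? C7-O2 at the transition state of the hydrogen member, 1.95 Å, is longer than that bond at the transition state of the trifluoromethyl member, 1.90 Å. How far has it come in terms of bonding? Bond orders are Wiberg bond orders in the IAO basis, at B3LYP-D3(BJ)/def2-SVP. On that count, the share of its change in bond order that C7-O2 has made at the transition state of the hydrogen member, 29%, and that at the transition state of the trifluoromethyl member, 31%, are about the same.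

Then the sulfur end. S1-C5 joins the terminal sulfur to the carbonyl carbon of the ketone. How long is this contact, and how far has it come? S1-C5 at the transition state of the hydrogen member, 2.67 Å, is shorter than that bond at the transition state of the trifluoromethyl member, 2.81 Å. For its share of the bonding, the share of its change in bond order that S1-C5 has made at the transition state of the hydrogen member, 33%, is larger than that at the transition state of the trifluoromethyl member, 26%. For the pair as a whole, the transition state is early in both members.

Where does each reaction end up once the ring is closed? The reaction energy in electronic energy between the separate, relaxed molecules of the two sides at ωB97M-V/def2-TZVP//B3LYP-D3(BJ)/def2-SVP in the gas phase for the trifluoromethyl member, -47.8 kcal/mol, is lower than that for the hydrogen member, -41.9 kcal/mol. The barriers can also be read off at the level of the geometries, where the barrier in electronic energy above the separated molecules at B3LYP-D3(BJ)/def2-SVP in the gas phase for the trifluoromethyl member, 3.8 kcal/mol, is lower than that for the hydrogen member, 6.1 kcal/mol.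

Does the S1-C5 distance at the transition state go along with the barrier?

In this pair the lower barrier in electronic energy above the separated molecules at ωB97M-V/def2-TZVP//B3LYP-D3(BJ)/def2-SVP in the gas phase goes with the longer S1-C5 distance at the transition state.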